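The bonds to be made and broken are read from the reaction as drawn, `c1cncc([CH2:2][C:5][Cl:3])c1>>c1cncc(/[CH:2]=[CH:5]\[Cl:3])c1`: H2-C5 forms and H2-C2 breaks. As drawn, from left to right, this step is a 1,2-shift of hydrogen in a singlet carbene.

The reactant is a pyridine ring that carries a two-carbon side chain, with one ring carbon lying between the ring nitrogen and the carbon that bears the chain. The inner carbon of the chain, C2, is a methylene carbon: it is bonded to that ring carbon, to C5, to H2 and to a second hydrogen that has no label. The outer carbon, C5, is the carbene centre. As drawn it has two bonds, one to C2 and one to Cl3, and it bears no hydrogen. Both structures are drawn neutral, with no formal charge on any atom.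

H2 is the one atom that changes its neighbour: it leaves C2 and ends on C5, the adjacent carbon. C2-C5 rises to a double bond. Cl3-C5 is drawn as a single bond on both sides. The six atoms of the pyridine ring carry no labels, and the drawn ring is the same in both structures.

What is new in the product is the double bond between C2 and C5, which makes it a chloroalkene with the pyridine ring on its other end. C2 now bears the ring and the unnamed hydrogen, C5 bears Cl3 and the former H2, and as drawn Cl3 and the ring stand cis across the double bond.

Both barriers are electronic energies in the gas phase, counted from the reactant at its lowest located minimum, on geometries from B3LYP-D3(BJ)/def2-SVP. From B3LYP-D3(BJ)/def2-SVP to ωB97M-V/def2-TZVP this step's barrier goes from 10.5 kcal/mol to 10.9 kcal/mol: by +0.4 kcal/mol. Among the 117 steps of its class computed alike the median move is +0.8 kcal/mol; between -0.7 kcal/mol and +2.2 kcal/mol lie eight of ten: this step lies inside that span. What to allow for on a next step of this class computed alike: 1.5 kcal/mol around the barrier at B3LYP-D3(BJ)/def2-SVP with the class's median added, as in eight of ten or more of these steps. This step's own sum, 11.3 kcal/mol, misses its barrier at ωB97M-V/def2-TZVP by 0.4 kcal/mol: within the allowance; taken as it is, the barrier at B3LYP-D3(BJ)/def2-SVP misses that at ωB97M-V/def2-TZVP by 0.4 kcal/mol; this step is itself among the 117 steps counted.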